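The bonds to be made and broken carry their atom labels in the reaction as drawn, `C[O:3][C:7](=O)/[N:8]=[CH:5]/O>>C[O:3][CH:5](O)[N:8]=[C:7]=O`: C5-O3 forms and O3-C7 breaks. Its class: steps of two public data sets, computed anew, in which bonds between the same elements form, break and change their order in the same pattern.

What is the reactant? It is one open chain with C7, N8 and C5 at its centre. C7 is a carbonyl carbon: it carries a doubly bonded oxygen, the methoxy oxygen O3 and N8. N8 carries no hydrogen and stands between the two carbons, joined to C7 by a single bond and to C5 by a double bond. C5 carries one hydrogen and a hydroxyl group besides N8.

What happens between the two carbons? Two bonds change their order in the same step. C5-N8 drops to a single bond. N8-C7 rises to a double bond.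

What stays as it is? Reactant and product are isomers: no atom joins or leaves. The methyl group stays on O3, the hydroxyl group stays on C5, and the carbonyl oxygen stays on C7. These groups carry no labels on their own atoms, and no bond to hydrogen changes.

Which atoms make up the saddle point's core? The reacting atoms O3, C7, N8 and C5 form a ring of four atoms there.

What is new in the product? C5 now bears the methoxy group beside its hydroxyl group, its hydrogen and N8, four neighbours in all, each by a single bond. C7 bears only N8 and its oxygen, each by a double bond: an isocyanate group.

Gas phase, electronic energies, barriers from the minimum at the reactant end of the path; the geometries come from B3LYP-D3(BJ)/def2-SVP. At B3LYP/def2-SVP this step's barrier is 40.5 kcal/mol, at B3LYP-D3(BJ)/def2-SVP 39.9 kcal/mol: a move by -0.6 kcal/mol. For that change the class's median is -0.7 kcal/mol over 72 steps computed alike; eight of ten lie between -1.3 kcal/mol and -0.2 kcal/mol; this step lies inside that span. The barrier at B3LYP/def2-SVP with the class's median added came within 0.6 kcal/mol of the barrier at B3LYP-D3(BJ)/def2-SVP in eight of ten or more of these steps: allow for as much on a next step of the class. On this step itself 40.5 kcal/mol with the median added gives 39.8 kcal/mol, 0.1 kcal/mol from the 39.9 kcal/mol at B3LYP-D3(BJ)/def2-SVP: within that allowance; without the median added the miss is 0.6 kcal/mol; this step is itself among the 72 steps counted.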